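`CC[C:2]1=[CH:5][S:9][C@H:3]1C>>CC/[C:2]([CH:5]=[S:9])=[CH:3]\C`

`C[C@H:3]1[S:9][CH:5]=[C:2]1c1ccco1>>C/[CH:3]=[C:2](\c1ccco1)[CH:5]=[S:9]`

The pair shown is made of two reactions of a single class: from left to right as drawn, a four-electron ring opening of a 2H-thiete each time.

The ethyl member and the 2-furyl member share the same ring on the left-hand side and the same set of bonds that change across the arrow. The left-hand side of each holds a four-membered ring of three carbons and one sulfur, with one carbon-carbon double bond inside it. Read by its labels, that ring runs from C2 to C5, on to S9 and C3, and back to C2; the double bond lies between C2 and C5, and C3 bears a methyl group. The right-hand side of each is an open chain. S9-C3 breaks, which opens the ring; S9-C5 rises to a double bond, C2-C3 rises to a double bond, and C5-C2 drops to a single bond. S9 is then bonded to C5 alone, and C3 and C5 are both joined to C2. The one group that is changed is the substituent on C2: ethyl in the ethyl member, 2-furyl in the 2-furyl member. On both sides it sits directly on C2, an atom whose bonds change, and next to C3 and C5.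

Lower means further towards the negative; at 1.0 kcal/mol or less apart, two reaction energies are too close to call; structures are not part of the comparison: reactants and products are those optimised at B3LYP-D3(BJ)/def2-SVP for both levels; a reaction energy is, for both members, the difference between the reactant and the product, each at its lowest located minimum, left-hand side subtracted from right-hand side; what is compared throughout is the electronic reaction energy in the gas phase.

Taken at B3LYP-D3(BJ)/def2-SVP, the reaction energy is -9.4 kcal/mol in the ethyl member's case and -4.2 kcal/mol in the 2-furyl member's, so that the ethyl member lies 5.2 kcal/mol lower.

At ωB97M-V/def2-TZVP, -3.4 kcal/mol is computed as the reaction energy of the ethyl member, 1.6 kcal/mol as that of the 2-furyl member: a difference of 5.0 kcal/mol, and the ethyl member lies lower.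

The 2-furyl member's reaction energy less the ethyl member's equals the energy of an exchange on paper, in which the 2-furyl member's reaction runs forwards and the ethyl member's backwards.

Putting ωB97M-V/def2-TZVP in place of B3LYP-D3(BJ)/def2-SVP shifts the ethyl member's reaction energy by +6.0 kcal/mol and the 2-furyl member's by +5.8 kcal/mol; the difference between the two changes by 0.2 kcal/mol, from +5.2 kcal/mol to +5.0 kcal/mol.

For this class the count runs over 54 pairs, which draw on 45 reactions: 1.0 kcal/mol is the median size of a difference's change, 6.2 kcal/mol that of a reaction energy's shift; in eight pairs out of ten the change is 1.8 kcal/mol or less; ranking is possible at B3LYP-D3(BJ)/def2-SVP for 40 pairs: at ωB97M-V/def2-TZVP the ranking comes out the same in 35, opposite in none, too close to call in 5; this pair is part of that count.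

If the pair is a new one of this class, estimate the difference at ωB97M-V/def2-TZVP by the one at B3LYP-D3(BJ)/def2-SVP; eight times out of ten the two lie within 1.8 kcal/mol; the lower member stays the lower in 35 of 40 pairs that can be ranked; the 1.0 kcal/mol of a difference compares with 6.2 kcal/mol for a reaction energy on its own: at least double; what is measured is the change of level, not the error of either level.

Held against that rule, this pair's difference changes by 0.2 kcal/mol, within the rule's 1.8 kcal/mol; the ethyl member stays the lower member, at B3LYP-D3(BJ)/def2-SVP and at ωB97M-V/def2-TZVP.

How often such an estimate holds was counted on some computed cases of the class; for further cases it may hold less often.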